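The question is which bonds change in this step, between which atoms, and what barrier the calculation gives for it. In `C[C:7](=[O:3])/[CH:1]=[C:8](/c1cccc(F)c1)[CH3:2]>>C/[C:7]([OH:3])=[CH:1]/[C:8](c1cccc(F)c1)=[CH2:2]`, the carbonyl carbon C7 bears O3 and a methyl group and is joined to C1, which carries one hydrogen; across the double bond C8-C1, C8 carries a meta-fluorophenyl ring and the methyl carbon C2, one of whose three hydrogens is H2. As drawn, from left to right, this step is a [1,5] sigmatropic shift of hydrogen from a methyl group, cis to the carbonyl group, to the oxygen of an enone or enal, giving a dienol. The atoms C2, C8, C1, C7 and O3 form an unbranched chain of five atoms, and H2 passes from one end of that chain to the other. The H2-C2 bond breaks and the H2-O3 bond forms. Along the chain, C2-C8 rises to a double bond, C8-C1 drops to a single bond, C1-C7 rises to a double bond, and C7-O3 drops to a single bond. The dienol `[CH2:2]=[C:8](/[CH:1]=[C:7](/C)[OH:3])c1cccc(F)c1` bears a methylene end at C2 and a hydroxyl group, O3 with the former H2, at C7. Electronic energies in the gas phase, barriers from the reactant at its lowest located minimum; both levels on geometries from B3LYP-D3(BJ)/def2-SVP. 26.3 kcal/mol at B3LYP-D3(BJ)/def2-SVP, 28.8 kcal/mol at ωB97M-V/def2-TZVP: this step's barrier moves by +2.5 kcal/mol between the two. Computed alike, 225 steps of its class show a median move of +2.9 kcal/mol; eight of ten are found in the span from +2.1 kcal/mol to +3.7 kcal/mol: this step lies inside that span. What carries over to a next step computed alike is the barrier at B3LYP-D3(BJ)/def2-SVP plus the class's median, with an allowance of 0.8 kcal/mol, as an estimate of the barrier at ωB97M-V/def2-TZVP: the sum lay that near in eight of ten or more of the steps counted. With no median added, this step's two barriers, 26.3 kcal/mol and 28.8 kcal/mol, are 2.5 kcal/mol apart; adding the median gives 29.2 kcal/mol and leaves 0.4 kcal/mol: within the allowance. This step is one of the 225 steps counted.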